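Structures before anything else. In `COC/[CH:8]=[N+:9]1\CCC(=O)[N-:6]1` C8 carries a methoxymethyl group and one hydrogen, and is double-bonded to N9, which bears the formal positive charge. N9 is bonded to N6, which bears the formal negative charge and sits next to the ring carbonyl group. Two methylene groups link that carbonyl carbon back to N9. The ring of this molecule has five atoms. In `C[CH:3]=[O:2]` C3 carries a methyl group and one hydrogen, and is double-bonded to O2.

The whole step as drawn: `COC/[CH:8]=[N+:9]1\CCC(=O)[N-:6]1.C[CH:3]=[O:2]>>COC[C@@H:8]1[N:9]2CCC(=O)[N:6]2[O:2][C@@H:3]1C`. Two bonds form, C8-C3 and N6-O2. C8-N9 drops to a single bond, and C3-O2 drops to a single bond. C8, C3, O2, N6 and N9 now stand in a new ring, and N6 and N9 belong to both rings.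

As drawn, from left to right, this step is a 1,3-dipolar cycloaddition of an azomethine imine to a carbonyl group. This way round is one of two ways in which these two partners could add; calculation alone does not settle which way such partners take in an experiment.

The saddle point taken here has the endo shape. Open points for these notes: how high is it, counted from where, and how far does that number move when the level changes on fixed geometries? And where does the path end up in energy?

Fix the frame for all of it: the setting, unless another is named: electronic energy, ωB97M-V/def2-TZVP//B3LYP-D3(BJ)/def2-SVP, the gas phase, with a barrier measured from the separated molecules. The climb to the saddle point comes out as a 22.9 kcal/mol barrier above the separated molecules, in electronic energy at ωB97M-V/def2-TZVP//B3LYP-D3(BJ)/def2-SVP in the gas phase.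

The path itself begins at a minimum, the complex of the two partners. Seen from there, the saddle point has a 33.2 kcal/mol barrier above the complex of the two partners, in electronic energy at ωB97M-V/def2-TZVP//B3LYP-D3(BJ)/def2-SVP in the gas phase. How far apart do the two zeros lie at the level of the geometries? Counted from the complex of the two partners the barrier in electronic energy at B3LYP-D3(BJ)/def2-SVP in the gas phase is 12.1 kcal/mol higher than counted from the separated molecules. The depth of the complex is no sharp number here: in a double-zeta basis close partners borrow each other's basis functions, and that lowers both the complex and the transition state by a few kcal/mol against the separated molecules.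

Now hold the structures fixed and change only the method. Level after level on the same structures (the saddle point and the minima on both sides, from B3LYP-D3(BJ)/def2-SVP), the barrier in electronic energy above the separated molecules in the gas phase reads 20.3 kcal/mol at B3LYP-D3(BJ)/def2-SVP, 21.1 kcal/mol at M06-2X/6-31G(d), 17.8 kcal/mol at PBE0-D3(BJ)/def2-SVP, 22.1 kcal/mol at ωB97X-D/6-311+G(d,p) and 22.9 kcal/mol at ωB97M-V/def2-TZVP. Which way does each one move the number against the geometry's own level? Taking them one at a time: set against B3LYP-D3(BJ)/def2-SVP, M06-2X/6-31G(d)//B3LYP-D3(BJ)/def2-SVP moves the barrier, counted from the separated molecules, by 0.8 kcal/mol: the two values count as about the same; both barriers are in electronic energy in the gas phase. Next, set against B3LYP-D3(BJ)/def2-SVP, PBE0-D3(BJ)/def2-SVP//B3LYP-D3(BJ)/def2-SVP lowers the barrier, counted from the separated molecules, by 2.5 kcal/mol; both barriers are in electronic energy in the gas phase. Then set against B3LYP-D3(BJ)/def2-SVP, ωB97X-D/6-311+G(d,p)//B3LYP-D3(BJ)/def2-SVP raises the barrier, counted from the separated molecules, by 1.8 kcal/mol; both barriers are in electronic energy in the gas phase.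

Last open point, the far end of the path. The step ends with a reaction energy of 19.6 kcal/mol between the minima at the two ends of the path, in electronic energy at ωB97M-V/def2-TZVP//B3LYP-D3(BJ)/def2-SVP in the gas phase. The calculation also has a reaction energy of 27.4 kcal/mol between the minima at the two ends of the path, in electronic energy at B3LYP-D3(BJ)/def2-SVP in the gas phase.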